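Question: what does the step `COC[C@:5]1(C)[CH2:9][C:3](=O)[O:8]1>>COC[C:5](C)=[O:8].O=[C:3]=[CH2:9]` do at its labelled atoms, and what margin does its barrier leave for a further step of its class?

C5 of the reactant `COC[C@:5]1(C)[CH2:9][C:3](=O)[O:8]1` carries a methyl group and a methoxymethyl group and is a stereocentre as drawn; C9 is a methylene carbon, and C3 is a carbonyl carbon with an exocyclic oxygen. As drawn, from left to right, this step is a [2+2] cycloreversion of a beta-lactone to a ketene and a carbonyl compound. The four-membered ring of the reactant consists of C5, C9, C3 and O8, with O8 joining C5 to C3. Two bonds break: C9-C5 and O8-C3. C5-O8 rises to a double bond. C9-C3 rises to a double bond. The ketone `COC[C:5](C)=[O:8]` has C5 as its carbonyl carbon, with the stereocentre gone, and C3 and C9 are the two carbons of the ketene `C=C=O`.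

Nothing was optimised in a solvent model: the gas-phase geometries are kept, and the energy in such a model is computed on them as they are; barriers are told in electronic energy, at B3LYP-D3(BJ)/def2-SVP; each barrier stands above the reactant at its lowest located minimum. For this step a barrier of 53.1 kcal/mol in a conductor-like polarizable continuum model of acetonitrile stands beside one of 53.2 kcal/mol in the SMD (solvation model based on density) continuum model of acetonitrile: a change of +0.1 kcal/mol. With 167 steps of this class counted, this change of model moves the barrier by +0.5 kcal/mol in the median; +0.3 kcal/mol to +0.8 kcal/mol covers eight of ten steps; this step, itself counted, lies below that span. Should a further step of the class come up, add 0.5 kcal/mol to the value in the conductor-like model of acetonitrile, and the result estimates that step's barrier in the SMD model of acetonitrile, in most cases within 0.3 kcal/mol, the span's greatest distance from the median; the margin speaks of the shift alone and leaves open whether either model is right; the margin of this class is larger than half of its median shift (0.3 kcal/mol against 0.5 kcal/mol): in eight of ten counted steps the barrier shifts the same way, by +0.3 kcal/mol at one end and +0.8 kcal/mol at the other. On the present step 53.1 kcal/mol plus 0.5 kcal/mol comes out at 53.6 kcal/mol; the calculation in the SMD model of acetonitrile gives 53.2 kcal/mol, so that 0.4 kcal/mol lies between the two, outside the margin; the barrier in the conductor-like model of acetonitrile, left as it is, lies 0.1 kcal/mol from the value computed in the SMD model of acetonitrile: nearer than the rule's estimate.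

How often such an estimate holds was counted on some computed cases of the class; for further cases it may hold less often.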